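The reactions `[N-:1]=[N+:4]=[O:3].CC(C)O[CH:2]=[CH2:5]>>CC(C)O[C@@H:2]1[N:1]=[N:4][O:3][CH2:5]1` and `[N-:1]=[N+:4]=[O:3].C1CC1[CH:2]=[CH2:5]>>C1CC1[C@@H:2]1[N:1]=[N:4][O:3][CH2:5]1` differ only in the group on C2, isopropoxy against cyclopropyl; what does this one change do to the barrier, to the transition state and to the end of the step?

Two new bonds have to be made, O3-C5 and N1-C2, and they close a ring of five atoms: C2, N1, N4, O3 and C5. C5-C2 drops to a single bond, and O3-N4 drops to a single bond. The varied group stands on C2, an atom that gains a bond in this step. The isopropoxy group is joined to C2 through its oxygen, the cyclopropyl group through a carbon of its three-membered ring. C5, the other end of the double bond, carries two hydrogens in both reactions.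

Three questions stand open. How high is the barrier in each member? How do the two new bonds stand at the transition state once the group on C2 is exchanged? Where does each step end?

The barrier comes at the start. For the energies, unless the sentence names something else, read every energy as electronic energy at ωB97M-V/def2-TZVP on geometries from B3LYP-D3(BJ)/def2-SVP in the gas phase and every barrier as measured from the separated molecules. From the cyclopropyl member to the isopropoxy member the barrier in electronic energy above the separated molecules at ωB97M-V/def2-TZVP//B3LYP-D3(BJ)/def2-SVP in the gas phase goes up by 2.0 kcal/mol, from 29.7 kcal/mol to 31.7 kcal/mol.

Now the saddle point of each member, bond by bond. N1-C2 is the bond on the carbon that bears the varied group. The next bond to ask about is O3-C5, on the carbon that bears two hydrogens. How long is each of them, and how far has each come? For how far a bond has come, the bond orders are of Wiberg's kind, in the IAO basis, at B3LYP-D3(BJ)/def2-SVP. In the optimised structures, the two members are about the same in the O3-C5 distance, the N1-C2 distance, the share of its change in bond order that O3-C5 has made and the share of its change in bond order that N1-C2 has made, all at the transition state. As for the place of the saddle point along the path, the transition state is central in both members.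

Where does each step end? In the calculation, the reaction energy in electronic energy between the separate, relaxed molecules of the two sides at ωB97M-V/def2-TZVP//B3LYP-D3(BJ)/def2-SVP in the gas phase for the isopropoxy member, -9.8 kcal/mol, is higher than that for the cyclopropyl member, -11.2 kcal/mol.

Finally, the barriers on the geometries' own method: here the barrier in electronic energy above the separated molecules at B3LYP-D3(BJ)/def2-SVP in the gas phase for the cyclopropyl member, 24.8 kcal/mol, is lower than that for the isopropoxy member, 26.6 kcal/mol.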